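The bonds to make and break can be read straight off `CCC(=O)[C:7]1=[C:3](OC)[CH2:1][C:6](=O)[O:8][CH2:2]1>>CCC(=O)[C:7]([C:3](OC)=[CH2:1])=[CH2:2].O=[C:6]=[O:8]`: C1-C6 breaks and C2-O8 breaks, while C1-C3, C7-C2 and O8-C6 each rises to a double bond and C3-C7 drops to a single bond. As drawn, from left to right, this step is a retro-hetero-Diels-Alder loss of carbon dioxide from a 3,6-dihydro-2-pyranone to a diene.

As a synthetic chemist I want to know what sits where, so I walk round the starting material. The reactant `CCC(=O)[C:7]1=[C:3](OC)[CH2:1][C:6](=O)[O:8][CH2:2]1` is a six-membered ring with an ester built into it. Start at the ring oxygen O8. It is bonded to the carbonyl carbon C6 on one side and to the methylene carbon C2 on the other. C6 also bears the ester's carbonyl oxygen, and its other ring neighbour is the methylene carbon C1. C1 is joined to C3, which bears a methoxy group. C3 is double-bonded to C7, and C7 is bonded to C2, which completes the ring. C7 bears the side chain, a propanoyl group: a ketone carbonyl attached directly to C7, with an ethyl group on its other side.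

That places the two breaking bonds side by side in the ester part of the ring. C1-C6 is the carbon-carbon bond between a ring methylene and the ester carbonyl carbon. C2-O8 is the carbon-oxygen bond between the other ring methylene and the ester oxygen. The methoxy group stands on C3, right next to C1, and the propanoyl group stands on C7, right next to C2.

On the right-hand side, the four carbons C1, C3, C7 and C2 make up the chain of the diene `[CH2:1]=[C:3](OC)[C:7](=[CH2:2])C(=O)CC`. C1 and C2 are its two methylene ends, each with the two hydrogens it had in the ring. The methoxy group is still on C3 and the propanoyl group is still on C7, and these two carbons are joined by a single bond. The other fragment is `O=[C:6]=[O:8]`, carbon dioxide, made up of C6, O8 and the ester's carbonyl oxygen. The ethyl group, the ketone carbonyl and the methoxy group go across untouched. Read forward, the left side is one ring with C1-C6 and C2-O8 in place, and the right side is two separate molecules with both of those bonds broken.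

A bond's progress is the share made of its change in Wiberg bond order from end to end of the path; the energies, electronic, in the gas phase, at B3LYP-D3(BJ)/def2-SVP, count from the minimum at the reactant end of the path. The step has a barrier of 34.1 kcal/mol and a reaction energy of +0.8 kcal/mol. The saddle point in numbers: C1-C6 1.73 Å (bond order 0.66) and C2-O8 2.26 Å (bond order 0.24). 52%: so far, on the mean, the two breaking bonds have come at the saddle point; over 409 steps of the class, computed alike, the median is 53%, and the middle eight tenths run from 50% to 56%: this step lies inside that span. Of these steps the half with a reaction energy of -0.4 kcal/mol or under has its saddle points at a median of 53%, the other half at 54%: within a point of each other: in this class the two halves do not part; this step is of the half with the higher reaction energies. From class to class: of the 87 classes computed alike, the third whose median reaction energies are the most downhill (-107.9 kcal/mol to -31.5 kcal/mol) has its classes' saddle points at a median of 27%, the middle third 39%, the third at the uphill end (-9.5 kcal/mol to +39.7 kcal/mol) 51%; this step's class, at -0.4 kcal/mol, is of the last third; for related steps textbooks know this direction, the more downhill the earlier the saddle point, as the Hammond postulate. Over the steps of this step's class the bond in C1-C6's place is the further along at the saddle point in 0 of every 100, the one in C2-O8's place in 100; in 0 the two are level or no call can be made; in this step C2-O8 is the further along. In this step's class the bonds have come within 3 points of the class's median in eight of ten or more of the steps: so much to allow for on a next step of the class.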